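`CC(C)[C@@:7]1(C)[CH:1]=[CH:3][O:8]1`

A methyl group and an isopropyl group sit on C7 in `CC(C)[C@@:7]1(C)[CH:1]=[CH:3][O:8]1>>CC(C)/[C:7](C)=[CH:1]/[CH:3]=[O:8]`, while C1 and C3 each carry one hydrogen and no other group. The oxygen O8 is bonded to C3 and to C7, which closes a ring of four atoms in the reactant: C7, C1, C3 and O8. The product on the right of the arrow is an open chain in which C3 is an aldehyde carbon and C7 keeps both of its alkyl groups. Both sides hold the same atoms, so the step joins two isomers and involves one molecule only. Set against each other, the two drawings show what must change: O8-C7 breaks, O8-C3 rises to a double bond, C1-C7 rises to a double bond and C3-C1 drops to a single bond. As drawn, from left to right, this step is a four-electron ring opening of a 2H-oxete.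

The saddle point of these changes and the minima on both sides were optimised at B3LYP-D3(BJ)/def2-SVP in the gas phase. Every other level in this discussion is a single point on those geometries. How high does the saddle point stand above the ring? How far does that number differ from one level to the next, with the structures left as they are? And how far apart do the two sides lie? Barriers are counted from the reactant at its lowest located minimum; unless something else is named they are given in electronic energy, in the gas phase, at B3LYP-D3(BJ)/def2-SVP.

Two other levels are available for this saddle point. In electronic energy in the gas phase, the change from B3LYP-D3(BJ)/def2-SVP to B3LYP-D3(BJ)/6-31G(d)//B3LYP-D3(BJ)/def2-SVP moves the barrier, counted from the reactant at its lowest located minimum, by 1.0 kcal/mol, which counts as about the same. The second comes next. In electronic energy in the gas phase, the change from B3LYP-D3(BJ)/def2-SVP to PBE0-D3(BJ)/def2-TZVP//B3LYP-D3(BJ)/def2-SVP raises the barrier, counted from the reactant at its lowest located minimum, by 2.5 kcal/mol.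

With the shifts stated, the barriers themselves can be taken in the same order of levels. With the saddle point and the minima on both sides kept as optimised at B3LYP-D3(BJ)/def2-SVP, the barrier in electronic energy above the reactant at its lowest located minimum in the gas phase comes to 23.9 kcal/mol at B3LYP-D3(BJ)/def2-SVP, 22.9 kcal/mol at B3LYP-D3(BJ)/6-31G(d) and 26.4 kcal/mol at PBE0-D3(BJ)/def2-TZVP.

There remains the energy of the open chain against the ring, again in the same order of levels. The step as drawn carries a reaction energy of -26.3 kcal/mol in electronic energy between the separate, relaxed molecules of the two sides at B3LYP-D3(BJ)/def2-SVP in the gas phase. Next stands a reaction energy of -26.8 kcal/mol in electronic energy between the separate, relaxed molecules of the two sides at B3LYP-D3(BJ)/6-31G(d)//B3LYP-D3(BJ)/def2-SVP in the gas phase. Last comes a reaction energy of -21.9 kcal/mol in electronic energy between the separate, relaxed molecules of the two sides at PBE0-D3(BJ)/def2-TZVP//B3LYP-D3(BJ)/def2-SVP in the gas phase.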